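I start with what the forecaster could see. It had the structures, the bonds that change, the level and the medium. It had no number from the calculation. I take the same view and read the drawing.

The reaction as drawn is `[CH:5]#[N+:4][CH2-:1].C[C:9](Oc1ccccc1)=[CH2:7]>>C[C@:9]1(Oc2ccccc2)[CH:5]=[N:4][CH2:1][CH2:7]1`. The step drawn here, read from left to right, is a 1,3-dipolar cycloaddition of a nitrile ylide to an alkene. Partner A is `[CH:5]#[N+:4][CH2-:1]`, which bears C1, N4 and C5, and partner B is `[CH2:7]=[C:9](C)Oc1ccccc1`, which bears C7 and C9.

I commit to the atoms now. In partner A, N4 stands between the two carbon ends. C5 bears one hydrogen. C1 is the methylene end and carries the formal negative charge. In partner B, C7 is the methylene end of the double bond. C9 is the other end, and it bears the methyl group and the phenoxy group. Two bonds form: C5-C9 and C1-C7. C9-C7 drops to a single bond, and C5-N4 drops from a triple to a double bond. The product `C[C@]1(Oc2ccccc2)C=NCC1` holds a five-membered ring.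

Next I retell the forecast. The forecaster reasoned that a nucleophilic dipole and an electron-rich alkene make a mismatched pair. It reasoned that the dipole should bend easily and that the step should release a great deal of energy. The forecaster inferred a figure for the barrier from those points. The forecaster pictured C1 as the nucleophilic carbon (probably a mistake, since in a simple nitrile ylide that is usually the nitrile carbon, C5) and C7 as the exposed terminus. It expected C1-C7 to be the shorter forming bond at the saddle point. The forecaster argued that the methyl and phenoxy groups should keep C5-C9 the longer one. The forecaster concluded that the strong release of energy should put the saddle point early.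

Now I go to the calculation, and geometry comes before energy. The saddle point carries a single imaginary frequency of 462i cm-1. I take the forming bonds one at a time. The optimised structure has C5-C9 at 2.46 Å at the transition state. The forecast of 2.55 Å for C5-C9 proved 0.09 Å too long, which counts as a hit. The second forming bond appears as C1-C7 at 2.36 Å. The forecast of 2.20 Å for C1-C7 proved 0.16 Å too short. For scale, I look at the finished ring, which has C5-C9 at 1.53 Å at the product end of the path and C1-C7 at 1.54 Å.

Distances alone are a crude gauge, so I need electrons too. By bond order is meant the Wiberg bond order in the IAO basis, by charge the IAO charge, at B3LYP-D3(BJ)/def2-SVP. The new bonds show C5-C9 with a bond order of 0.23 at the transition state and C1-C7 with a bond order of 0.29. The two older bonds show C9-C7 with a bond order of 1.58 and N4-C1 with a bond order of 1.45. Progress is the next thing I want. C5-C9 stands at 24% of its change in bond order, and C1-C7 stands at 29% of its change in bond order. On average the two forming bonds stand at 26% of their change in bond order.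

Where on the path does that put the saddle point? The blind forecast that the transition state would be early holds: the saddle point is early. C1-C7 and C5-C9 are about equally far along at the transition state, with a synchronicity of 0.91 at the transition state. The path has a single stage.

Does charge flow between the partners? Partner A has given up 0.03 e of charge at the transition state, and partner B has taken up 0.03 e of charge at the transition state.

Energy is what remains. What follows is electronic energy at ωB97M-V/def2-TZVP on geometries from B3LYP-D3(BJ)/def2-SVP in the gas phase, with each barrier counted from the separated molecules, wherever nothing else is named. I begin with the whole step, which shows a reaction energy that comes to -71.7 kcal/mol in electronic energy between the separate, relaxed molecules of the two sides at ωB97M-V/def2-TZVP//B3LYP-D3(BJ)/def2-SVP in the gas phase.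

Then I split the climb into its parts. The 14.3 kcal/mol of electronic energy to distort partner A, the 7.3 kcal/mol of electronic energy to distort partner B and the electronic interaction energy of -13.0 kcal/mol between them add up to the barrier of 8.6 kcal/mol in electronic energy above the separated molecules at B3LYP-D3(BJ)/def2-SVP in the gas phase. The electronic distortion energy of partner B at B3LYP-D3(BJ)/def2-SVP in the gas phase, 7.3 kcal/mol, is smaller than that of partner A, 14.3 kcal/mol.

What about a surrounding medium? The barrier, counted from the separated molecules, rises by 2.3 kcal/mol on the way from the gas phase into a conductor-like polarizable continuum model of acetonitrile, at B3LYP-D3(BJ)/def2-SVP, in electronic energy. The barrier, counted from the separated molecules, rises by 1.3 kcal/mol on the way from the gas phase into a conductor-like polarizable continuum model of toluene, at B3LYP-D3(BJ)/def2-SVP, in electronic energy.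

One question is left, the height of the barrier itself. One set of structures, the saddle point and the minima on both sides as optimised at B3LYP-D3(BJ)/def2-SVP, gives a barrier in electronic energy above the separated molecules in the gas phase of 8.6 kcal/mol at B3LYP-D3(BJ)/def2-SVP, 14.5 kcal/mol at B3LYP/6-31G(d), 10.5 kcal/mol at M06-2X/6-311+G(d,p), 7.9 kcal/mol at PBE0-D3(BJ)/def2-SVP and 11.9 kcal/mol at ωB97M-V/def2-TZVP. The blind forecast of 10.0 kcal/mol for the barrier in electronic energy above the separated molecules at ωB97M-V/def2-TZVP//B3LYP-D3(BJ)/def2-SVP in the gas phase proved 1.9 kcal/mol too low, which counts as a hit.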